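In the reaction as drawn, `C[C:5]1(C)[S:2][CH:9]=[CH:3][CH:4]=[C:1]1c1cccc(F)c1>>C[C:5](C)=[C:1](c1cccc(F)c1)/[CH:4]=[CH:3]\[CH:9]=[S:2]`, two methyl groups sit on C5, a meta-fluorophenyl group sits on the neighbouring C1, and C9, on the other side of S2, carries one hydrogen. As drawn, from left to right, this step is a six-electron ring opening of a 2H-thiopyran, in which the bond from sulfur to the saturated ring carbon breaks, to an open-chain thiocarbonyl compound with a cis middle double bond. The reactant, `C[C:5]1(C)[S:2][CH:9]=[CH:3][CH:4]=[C:1]1c1cccc(F)c1`, is a ring of six atoms, five of them carbon and one sulfur. C5 carries no hydrogen: its four single bonds go to S2, to C1 and to the two methyl carbons. C1 also carries no hydrogen, while C3 and C4 bear one each. The product, `C[C:5](C)=[C:1](/[CH:4]=[CH:3]\[CH:9]=[S:2])c1cccc(F)c1`, is an isomer of the reactant and has no ring apart from the aromatic one of the substituent. Its chain runs from C5 through C1, C4, C3 and C9 to S2, with double and single bonds alternating along it. S2-C5 breaks, and no pair of atoms is newly joined. C5-C1 rises to a double bond. C1-C4 drops to a single bond. C4-C3 rises to a double bond. C3-C9 drops to a single bond. S2-C9 rises to a double bond. On the product side, S2 is bonded to C9 alone and forms the end of the chain. C5, with its methyl groups, forms the other end and now has three neighbours, all of them carbon. Only the level of the energy changes: the geometries are those of B3LYP-D3(BJ)/def2-SVP; all energies are electronic energies in the gas phase; a reaction energy is the difference between the reactant and the product, each at its lowest located minimum. The reaction energy of this step is 17.7 kcal/mol at M06-2X/def2-TZVP, 19.2 kcal/mol at ωB97M-V/def2-TZVP; the shift is +1.5 kcal/mol. For this class (290 counted steps), shifts run from +0.8 kcal/mol to +1.7 kcal/mol in eight cases of ten, with a median of +1.4 kcal/mol; among those counted, this step lies inside that span. With a further step of this class in hand, the estimate of the reaction energy at ωB97M-V/def2-TZVP is the value at M06-2X/def2-TZVP plus 1.4 kcal/mol, allowing 0.6 kcal/mol (how far the span above reaches from its median); such a margin covers the move from one level to the other and says nothing of the error left at the second. For this step the rule yields 17.7 kcal/mol plus 1.4 kcal/mol, that is 19.1 kcal/mol, where ωB97M-V/def2-TZVP gives 19.2 kcal/mol; the difference, 0.1 kcal/mol, is inside the margin.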